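Compound P, `[cH:3]1c([nH]c2c(=O)n(C)[cH:6][c:4](-[c:2]3[c:7]([O:1]c4ccc(cc4F)F)ccc([cH:8]3)S(=O)(=O)C)[c:9]21)C(N)=O`, is built on a six-membered lactam ring, with a methyl group on its nitrogen, fused to a pyrrole ring that carries a carboxamide group on the carbon beside its nitrogen, and C4 of the lactam ring is joined by one bond to C2 of a benzene ring. That benzene ring holds a difluorophenoxy group and, opposite the ether oxygen, a methylsulfonyl group. Compound Q, `c1(Cl)c[c:15]([Cl:16])[c:19](-[c:18]2[cH:17]c3[nH]c4c(cc(O)cc4)c3c3[c:13]2C(NC3=O)=[O:20])[cH:14]c1`, is built on a central benzene ring fused on one edge to a five-membered imide ring and on another to an indole unit bearing a hydroxy group, and C18 of the central ring is joined by one bond to C19 of a dichlorophenyl ring, whose second chlorine sits opposite C19.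

The step, each time, is a rotation about the bond linking two aromatic rings, through the flat form. Both axes link a carbon of a fused ring system to a carbon of a lone benzene ring, and in both the fused side presents one ring-junction carbon beside the axis. The energies and coordinates were produced by a neural network potential named OrbMol v2. Around C2-C4 of compound P, C9 belongs to a fused ring, C6 bears a hydrogen, C7 bears an ether oxygen and C8 bears a hydrogen. Around C18-C19 of compound Q, C17 bears a hydrogen, C13 belongs to a fused ring, C14 bears a hydrogen and C15 bears a chlorine. The flanks differ in their atoms: O1 on C7 carries a whole aryl ring, whereas Cl16 on C15 is a lone atom, and the carbon next to C13 bears the imide carbonyl oxygen O20, a group with its oxygen pointing toward the axis. C9 instead adjoins the pyrrole carbon bearing H3.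

In compound P, one edge pairs an ether oxygen with a ring hydrogen, and the other edge pairs a hydrogen with a hydrogen. In the flat form of compound P C7 lines up with C6, and C8 with C9. The twist about C2-C4 of compound P reads 1° in the transition state, against about 45° in the form it leaves and about 45° in the form it reaches. At the saddle point the torsion angle C7-C2-C4-C9 of compound P comes to 179°. Where C7 of compound P passes C6, O1···H6 closes to 1.99 Å in the transition state. At the saddle point, where C8 of compound P meets C9, H8···H3 is down to 1.69 Å. The angle C8-C2-C4 of compound P is 119° in the form it leaves, 119° in the transition state and 120° in the form it reaches. C2-C4 of compound P reads 1.49 Å at the saddle, against 1.48 Å in the form it leaves and 1.48 Å in the form it reaches. The potential was fitted to ωB97M-V/def2-TZVPD.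

In compound Q, one edge pairs a carbonyl oxygen with a ring hydrogen, and the other edge pairs a ring hydrogen with a chlorine. In the flat form of compound Q C13 lines up with C14, and C17 with C15. The twist of one ring against the other of compound Q moves from about 65° through 1° at the saddle point to about 65°. The torsion C13-C18-C19-C15 of compound Q is 179° at the saddle point. Where C13 of compound Q passes C14, O20···H14 closes to 1.79 Å in the transition state. On the edge where C17 of compound Q faces C15, the closest contact at the transition state is H17···Cl16 at 2.17 Å. At the transition state the angle C13-C18-C19 of compound Q comes to 127°; it is 122° in the form it leaves and 122° in the form it reaches. One saddle point was located for each molecule, and more may exist. C18-C19 of compound Q is 1.49 Å in the form it leaves, 1.51 Å at the saddle and 1.49 Å in the form it reaches.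

Barriers start from the first minimum, as gas-phase electronic energy. The two energy profiles reach a saddle point 6.5 kcal/mol above the start for compound P and a saddle point 16.1 kcal/mol above the start for compound Q. Each barrier comes from one starting conformer only. The second minimum of compound P sits 2.1 kcal/mol above the first, leaving 4.4 kcal/mol for the reverse step of compound P. From compound P to compound Q the barrier goes up by 9.6 kcal/mol. The end minus the start of compound Q is 0.0 kcal/mol, too little to call one the lower. These are different molecules, so a gap in barrier need not come from the axis alone.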